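`Fc1cc(F)cc(/[CH:4]=[O+:6]/[BH3-:8])c1`

On the left, the aldehyde carbon C4 carries a phenyl ring with a fluorine at each of its two meta positions, and the carbonyl oxygen O6 carries a borane unit through boron B8. The step as drawn: `Fc1cc(F)cc(/[CH:4]=[O+:6]/[BH3-:8])c1>>Fc1cc(F)cc([CH2:4][O:6][BH2:8])c1`. As drawn, from left to right, this step is a hydride shift from boron to carbon in the Lewis adduct of a borane and a carbonyl compound. The starting molecule, `[BH3-:8]/[O+:6]=[CH:4]/c1cc(F)cc(F)c1`, is neutral overall and has two formal charges, plus on O6 and minus on B8. B8 bears three hydrogens, and H8 is one of them. C4 bears one hydrogen and is double-bonded to O6. The product, `[BH2:8][O:6][CH2:4]c1cc(F)cc(F)c1`, is an alkoxyborane with a difluorobenzyl group, and it has no formal charge on O6 or B8. H8-C4 forms, and C4 becomes a methylene carbon with two hydrogens. B8-H8 breaks, which leaves B8 with two hydrogens. C4-O6 drops to a single bond. B8 and C4 are both joined to O6, so H8 passes from one end of a three-atom chain to the other, inside one molecule. A reaction energy here is the product side's energy less the reactant side's, taken between the reactant and the product, each at its lowest located minimum; the class is one in which one molecule becomes another; the geometries, the harmonic frequencies and the energies all come from one level, B3LYP-D3(BJ)/def2-SVP in the gas phase; free energies are for ideal gases at 298.15 K, each species at 1 atm. This step's reaction energy is -33.7 kcal/mol in electronic energy and -32.1 kcal/mol in free energy: a correction of +1.6 kcal/mol. The correction splits into +2.1 kcal/mol from zero-point energy and thermal enthalpy and -0.5 kcal/mol from the entropy term. Taking every class together, over 14,077 computed steps in which one molecule becomes another, none larger than 26 non-hydrogen atoms, the median of the corrections is 0.0 kcal/mol and four in five fall between -1.7 kcal/mol and +2.8 kcal/mol; for any such step of a class not counted here the electronic reaction energy stands as the estimate; margin 2.8 kcal/mol. Set apart as this class, 253 counted steps show a median correction of +2.8 kcal/mol, with +1.7 kcal/mol to +3.7 kcal/mol for four in five; this step lies under that range. With the class known, add 2.8 kcal/mol to a further step's electronic reaction energy to get the one in free energy, with a margin of 1.1 kcal/mol (how far that range reaches from its median); the margins told here describe the correction's spread, not the reaction energy's accuracy. This step by the coarser rule: -33.7 kcal/mol unchanged, against -32.1 kcal/mol from the calculation, a gap of 1.6 kcal/mol, inside that rule's margin of 2.8 kcal/mol. The class's rule, worked likewise: -33.7 kcal/mol plus 2.8 kcal/mol gives -30.9 kcal/mol, 1.2 kcal/mol from the computed -32.1 kcal/mol, outside the class's margin of 1.1 kcal/mol; of the two the class's rule lands nearer.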